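`COC(=O)[CH:7]=[N+:3]=[N-:4].c1coc([C:2]#[N:1])n1`

Five atoms make up the ring in which the bonds change: C7, N3, N4, N1 and C2. The reaction as drawn is `COC(=O)[CH:7]=[N+:3]=[N-:4].c1coc([C:2]#[N:1])n1>>COC(=O)[C@@H:7]1[N:3]=[N:4][N:1]=[C:2]1c1ncco1`. As drawn, from left to right, this step is a 1,3-dipolar cycloaddition of a diazo compound to a nitrile. Partner A is `COC(=O)[CH:7]=[N+:3]=[N-:4]`, which bears N3, N4 and C7, and partner B is `[N:1]#[C:2]c1ncco1`, which bears N1 and C2.

What can be read from the drawing alone? Partner A has its ester group on C7, and partner B has an oxazole ring on C2. Two bonds must form: C7-C2 and N4-N1. C7-N3 drops to a single bond. C2-N1 is drawn triple in partner B and double in the product, while N3-N4 is drawn double on both sides. None of this tells us the route. Do both new bonds arise in a single passage, or does an intermediate stand between the ends? If there is one saddle point, how far has each bond come there? Which partner gives up charge, and what does the bending cost?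

The route has to be settled before anything else. The path runs in one stage. The optimised saddle point has lengths of 1.96 Å for C7-C2 and 2.26 Å for N4-N1 at the transition state. The yardstick for those distances is the closed ring, with C7-C2 at 1.50 Å at the product end of the path and N4-N1 at 1.44 Å.

Distances alone leave the progress of each bond open, so bond orders are needed. Charges are IAO charges and bond orders are Wiberg bond orders in the IAO basis, at B3LYP-D3(BJ)/def2-SVP. The new bonds appear as C7-C2 with a bond order of 0.46 at the transition state and N4-N1 with a bond order of 0.30. C7-C2 has covered 46% of the way to its product bond order, and N4-N1 has covered 28% of the way to its product bond order. Along the path N4-N1 lags behind C7-C2. What about the three bonds that give way or rearrange? The same structure holds C7-N3 with a bond order of 1.15 at the transition state, C2-N1 with a bond order of 2.39 and N3-N4 with a bond order of 2.39. Where, then, does the saddle point lie between the two ends? On average the two forming bonds stand at 37% of their change in bond order, and the saddle point is early.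

Which way has charge moved by this point? Partner A has given up 0.21 e of charge at the transition state, and partner B has taken up 0.21 e of charge at the transition state.

Now the energy, whose reference must be fixed before any height means anything. The level is ωB97M-V/def2-TZVP//B3LYP-D3(BJ)/def2-SVP in the gas phase and the energies are given in electronic energy, unless something else is named; a barrier is counted from the complex of the two partners. How high is the climb? The calculation gives a barrier of 27.1 kcal/mol in electronic energy above the complex of the two partners at ωB97M-V/def2-TZVP//B3LYP-D3(BJ)/def2-SVP in the gas phase.

Which partner pays for the bending? The electronic distortion energy of partner A at B3LYP-D3(BJ)/def2-SVP in the gas phase, 24.6 kcal/mol, is larger than that of partner B, 14.1 kcal/mol. How do those costs stand against the attraction between the bent partners? The 24.6 kcal/mol of electronic energy to distort partner A, the 14.1 kcal/mol of electronic energy to distort partner B and the electronic interaction energy of -21.0 kcal/mol between them add up to the barrier of 17.7 kcal/mol in electronic energy above the separated molecules at B3LYP-D3(BJ)/def2-SVP in the gas phase.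

One question remains: where does the step end? The path closes with a reaction energy of -6.1 kcal/mol in electronic energy between the minima at the two ends of the path at ωB97M-V/def2-TZVP//B3LYP-D3(BJ)/def2-SVP in the gas phase.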